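Start with what the drawing itself can vouch for: `Clc1ccc([N:9]=[N+:3]=[N-:6])cc1.C[C:7]#[C:2]C=O>>C[c:7]1[n:6][n:3][n:9](-c2ccc(Cl)cc2)[c:2]1C=O`. N9, at one end of the azide, carries the chlorinated benzene ring, and N6 stands at the free end. On the alkyne, C7 carries a methyl group and C2 carries the aldehyde group. Two bonds form, N9-C2 and N6-C7, and the product has a five-membered ring.

The step drawn here, read from left to right, is a 1,3-dipolar cycloaddition of an azide to an alkyne.

What has to be known first? How high the climb is, and how far down the step leads. The forecaster reasoned that the aldehyde group would make the alkyne electron-poor and lower its empty orbital. It reasoned that the aryl azide would be the more electron-rich partner. The forecaster judged that the orientation drawn would carry no penalty. The forecaster expected a cost in distortion, since the azide would have to bend and the alkyne would have to bend at both carbons. The aldehyde group should reduce that cost, yet the forecaster judged that part of it would remain. The forecaster reasoned that the triple bond and the linear azide would give way to a ring with two new sigma bonds, and that this should be downhill.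

Before any figure is trusted, what does it refer to? Energies are given in electronic energy at ωB97M-V/def2-TZVP//B3LYP-D3(BJ)/def2-SVP in the gas phase and a barrier is counted from the separated molecules, unless something else is named. On that convention the step faces an 18.9 kcal/mol barrier at ωB97M-V/def2-TZVP//B3LYP-D3(BJ)/def2-SVP in the gas phase, in electronic energy, above the separated molecules. On the height of the climb, the blind forecast of 17.0 kcal/mol for the barrier in electronic energy above the separated molecules at ωB97M-V/def2-TZVP//B3LYP-D3(BJ)/def2-SVP in the gas phase came out 1.9 kcal/mol too low, which counts as a hit.

A sceptic asks next where the count begins. The two partners also form a complex at the reactant end of the path, a starting point of its own. From that minimum the step faces a 23.3 kcal/mol barrier at ωB97M-V/def2-TZVP//B3LYP-D3(BJ)/def2-SVP in the gas phase, in electronic energy, above the complex of the two partners. And how far apart do the two zeros lie? Counted from the complex of the two partners the barrier in electronic energy at B3LYP-D3(BJ)/def2-SVP in the gas phase is 7.1 kcal/mol higher than counted from the separated molecules. The depth of the complex is no sharp number here: in a double-zeta basis close partners borrow each other's basis functions, and that lowers both the complex and the transition state by a few kcal/mol against the separated molecules.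

Does the figure survive a change of method on unchanged structures? That question needs the levels side by side. The barrier in electronic energy above the separated molecules in the gas phase, always with the saddle point and the minima on both sides as optimised at B3LYP-D3(BJ)/def2-SVP, comes to 12.0 kcal/mol at B3LYP-D3(BJ)/def2-SVP, 12.2 kcal/mol at PBE0-D3(BJ)/def2-SVP, 21.4 kcal/mol at ωB97X-D/def2-TZVP and 18.9 kcal/mol at ωB97M-V/def2-TZVP. Each shift has to be read against its reference. With B3LYP-D3(BJ)/def2-SVP as the reference, PBE0-D3(BJ)/def2-SVP//B3LYP-D3(BJ)/def2-SVP moves the barrier, counted from the separated molecules, by no more than 0.2 kcal/mol, in electronic energy in the gas phase: the two values count as about the same. In the second comparison, with B3LYP-D3(BJ)/def2-SVP as the reference, ωB97X-D/def2-TZVP//B3LYP-D3(BJ)/def2-SVP gives a barrier, counted from the separated molecules, that is 9.4 kcal/mol higher, in electronic energy in the gas phase.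

Where does the step lead? The step has a reaction energy of -64.0 kcal/mol at B3LYP-D3(BJ)/def2-SVP in the gas phase, in electronic energy, between the minima at the two ends of the path. It also has a reaction energy of -66.9 kcal/mol at ωB97M-V/def2-TZVP//B3LYP-D3(BJ)/def2-SVP in the gas phase, in electronic energy, between the minima at the two ends of the path. The calculation adds a reaction energy of -71.8 kcal/mol at ωB97M-V/def2-TZVP//B3LYP-D3(BJ)/def2-SVP in the gas phase, in electronic energy, between the separate, relaxed molecules of the two sides. As for the end of the path, the blind forecast of -60.0 kcal/mol for the reaction energy in electronic energy between the separate, relaxed molecules of the two sides at ωB97M-V/def2-TZVP//B3LYP-D3(BJ)/def2-SVP in the gas phase came out 11.8 kcal/mol too high.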